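`[CH3:6][OH:7].C[C:3](C)=[N:2]c1c(F)c(F)c(F)c(F)c1F`

I start with what is drawn. C3 carries two methyl groups and a double bond to N2. N2 carries a pentafluorophenyl ring. C6 carries three hydrogens, H6 among them. O7 sits on C6 and carries H7. Here is the reaction: `[CH3:6][OH:7].C[C:3](C)=[N:2]c1c(F)c(F)c(F)c(F)c1F>>[CH2:6]=[O:7].C[CH:3](C)[NH:2]c1c(F)c(F)c(F)c(F)c1F`. As drawn, from left to right, this step is an uncatalysed transfer of two hydrogens from an alcohol to an imine.

Now I read off the changes. Two bonds form and two break. H6-C6 breaks and O7-H7 breaks. H6-C3 forms and H7-N2 forms. C3-N2 drops to a single bond. C6-O7 rises to a double bond. The alcohol gives up both hydrogens and the imine takes both.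

What would one guess from this alone? The forecaster pictured one cyclic arrangement with C6, H6, C3, N2, H7 and O7 all engaged at once. It reasoned that the path would have one transition state and no intermediate. The forecaster argued that the pentafluorophenyl group would make C3 a better acceptor of a hydride-like hydrogen. It expected that ring to make N2 a poor acceptor of a proton. The forecaster concluded that H6-C3 would change before H7-N2. H7 would then pass to a more basic N2. It reasoned that a roughly balanced reaction would put the transition state near the middle of the path. The forecaster expected a high barrier from the bent geometries of the moving hydrogens.

I turn to the calculation. The level is B3LYP-D3(BJ)/def2-SVP in the gas phase and the energies are given in electronic energy, unless something else is named; a barrier is counted from the complex of the two partners. The bond orders are of Wiberg's kind, in the IAO basis. I take H6 and H7 and look at where they stand. 6% into the stretch of the path in which the bonds change, the electronic energy at B3LYP-D3(BJ)/def2-SVP in the gas phase stands at 15.4 kcal/mol above the complex of the two partners; H6-C3 is 1.95 Å long (bond order 0.04), H7-N2 is 1.61 Å long (0.15), H6-C6 is 1.10 Å long (0.91), O7-H7 is 0.98 Å long (0.72).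

Where does the transition state lie? The transition state lies at 44% of the stretch of the path in which the bonds change. On that placing, the blind forecast that the transition state would be central holds: judged by how far the bond changes have come, the transition state is central.

How high does the energy stand there? The climb comes out as a 36.6 kcal/mol barrier in electronic energy above the complex of the two partners at B3LYP-D3(BJ)/def2-SVP in the gas phase. Beside it I set a 42.7 kcal/mol barrier in electronic energy above the complex of the two partners at ωB97M-V/def2-TZVP//B3LYP-D3(BJ)/def2-SVP in the gas phase. For this height, the blind forecast of 36.0 kcal/mol for the barrier in electronic energy above the complex of the two partners at B3LYP-D3(BJ)/def2-SVP in the gas phase was 0.6 kcal/mol too low, which counts as a hit.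

Now the two new bonds, H6-C3 and H7-N2. Where does each one reach the middle of its change? H6-C3 reaches half of its change at 49% of the stretch of the path in which the bonds change, and H7-N2 reaches half of its change at 39% of that stretch. The blind forecast that H6-C3 would change before H7-N2 along the path has the numbers leaning against it: they put H7-N2 ahead, though not by enough on every measure for a firm call. The forecast that the path would run in one stage holds: the path has a single stage.

One more look at H6 and H7, beyond the transition state. 74% into the stretch of the path in which the bonds change, the electronic energy at B3LYP-D3(BJ)/def2-SVP in the gas phase stands at 22.2 kcal/mol above the complex of the two partners; H6-C3 is 1.13 Å long (bond order 0.80), H7-N2 is 1.02 Å long (0.81), H6-C6 is 1.70 Å long (0.11), O7-H7 is 1.67 Å long (0.08). The point at 74% of that stretch is not the path's end: its energy stands 15.9 kcal/mol above the minimum at the product end of the path. The calculation gives a 6.3 kcal/mol reaction energy in electronic energy between the minima at the two ends of the path at B3LYP-D3(BJ)/def2-SVP in the gas phase.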